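In `N#Cc1ccc([C@H:6]2[CH:2]=[CH:9][O:3]2)cc1>>N#Cc1ccc(/[CH:6]=[CH:2]/[CH:9]=[O:3])cc1`, C6 carries a benzene ring with a cyano group para to the point of attachment, along with one hydrogen, and it is the stereocentre of the reactant. The step drawn here, read from left to right, is a four-electron ring opening of a 2H-oxete. The reactant `N#Cc1ccc([C@H:6]2[CH:2]=[CH:9][O:3]2)cc1` contains a four-membered ring made up of C6, C2, C9 and O3. In that ring C6 is saturated and joined to both C2 and O3, C2 and C9 share the ring's one carbon-carbon double bond, and O3 bridges C9 and C6. C2 and C9 each bear one hydrogen and no other group, and O3 bears nothing beyond its two ring bonds. The cyano group is separated from C6 by the benzene ring, and both are drawn unchanged on the two sides of the arrow. Four bonds change, all of them bonds of the ring. O3-C6 breaks, and the ring is lost with it; this is the one bond that breaks, and no bond forms between atoms that were unconnected in the reactant. In the same step O3-C9 rises to a double bond, C2-C6 rises to a double bond, and C9-C2 drops to a single bond. The product `N#Cc1ccc(/[CH:6]=[CH:2]/[CH:9]=[O:3])cc1` is an open chain with a new carbon-oxygen double bond at C9, now an aldehyde carbon bearing its hydrogen, and a new carbon-carbon double bond between C6 and C2, drawn with E geometry. C6 bears the benzene ring and one hydrogen, and its stereocentre is gone. Both barriers are electronic energies in the gas phase, counted from the reactant at its lowest located minimum, on geometries from B3LYP-D3(BJ)/def2-SVP. This step's barrier reads 24.9 kcal/mol at M06-2X/def2-TZVP and 22.4 kcal/mol at ωB97M-V/def2-TZVP, a move by -2.5 kcal/mol. Its class, 206 steps computed alike, has a median of -2.7 kcal/mol for that change, with eight of ten from -3.1 kcal/mol to -2.3 kcal/mol: this step lies inside that span. Add the class's median to a barrier at M06-2X/def2-TZVP: in eight of ten or more of these steps the sum lay within 0.4 kcal/mol of the barrier at ωB97M-V/def2-TZVP; on a next step of the class allow for as much. For this step too the sum came within the allowance: 22.2 kcal/mol, 0.2 kcal/mol from its barrier at ωB97M-V/def2-TZVP.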